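`O=C(C(F)(F)F)[C:2]1=[CH:4][CH:3]=[CH:9][C@@H:8]1[SiH3:1]`

The new bond Si1-C2 has to be made and Si1-C8 has to be broken, as this drawing shows: `O=C(C(F)(F)F)[C:2]1=[CH:4][CH:3]=[CH:9][C@@H:8]1[SiH3:1]>>O=C(C(F)(F)F)[C@@:2]1([SiH3:1])[CH:4]=[CH:3][CH:9]=[CH:8]1`. The ring has five carbons. C8 carries the silyl group and a hydrogen at the start, and its ring neighbour C2 carries the carbonyl group with the trifluoromethyl group on it. Once the silyl group sits on C2, the double bonds in the ring have changed places. C2-C4 drops to a single bond and C3-C9 drops to a single bond, while C4-C3 rises to a double bond and C8-C9 rises to a double bond. The step drawn here, read from left to right, is a [1,5]-sigmatropic shift of a silyl group around a cyclopentadiene ring.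

The saddle point of this shift has the carbonyl group turned s-trans to the reacting C2-C4 double bond. It was optimised at B3LYP-D3(BJ)/def2-SVP, as were the minima on both sides, and every other level here is a single point on those structures. As a synthetic chemist I have three questions. How high is the barrier for the silyl group to pass from C8 to C2? How far does that number differ from level to level? What reaction energy comes with the step?

Unless the sentence names something else, read every energy as electronic energy at B3LYP-D3(BJ)/def2-SVP in the gas phase and every barrier as measured from the reactant at its lowest located minimum. Taking the geometry's own level to begin with, the calculation gives a barrier of 17.2 kcal/mol in electronic energy above the reactant at its lowest located minimum at B3LYP-D3(BJ)/def2-SVP in the gas phase. The single point on those structures with the next method comes to a barrier of 14.4 kcal/mol in electronic energy above the reactant at its lowest located minimum at M06-2X/6-31G(d)//B3LYP-D3(BJ)/def2-SVP in the gas phase. Changing the basis set on that method brings a barrier of 14.0 kcal/mol in electronic energy above the reactant at its lowest located minimum at M06-2X/def2-TZVP//B3LYP-D3(BJ)/def2-SVP in the gas phase. The next single point stands at a barrier of 14.7 kcal/mol in electronic energy above the reactant at its lowest located minimum at ωB97M-V/def2-TZVP//B3LYP-D3(BJ)/def2-SVP in the gas phase. Then comes a barrier of 16.6 kcal/mol in electronic energy above the reactant at its lowest located minimum at ωB97X-D/def2-SVP//B3LYP-D3(BJ)/def2-SVP in the gas phase. The last of the single points gives a barrier of 17.1 kcal/mol in electronic energy above the reactant at its lowest located minimum at ωB97X-D/6-311+G(d,p)//B3LYP-D3(BJ)/def2-SVP in the gas phase.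

Now the other end of the step, with the silyl group on C2. The geometry's own level has an 8.5 kcal/mol reaction energy in electronic energy between the reactant and the product, each at its lowest located minimum at B3LYP-D3(BJ)/def2-SVP in the gas phase. Taking the levels in the same order, the next entry is a 6.3 kcal/mol reaction energy in electronic energy between the reactant and the product, each at its lowest located minimum at M06-2X/6-31G(d)//B3LYP-D3(BJ)/def2-SVP in the gas phase. With the change of basis set, the calculation has a 6.6 kcal/mol reaction energy in electronic energy between the reactant and the product, each at its lowest located minimum at M06-2X/def2-TZVP//B3LYP-D3(BJ)/def2-SVP in the gas phase. The single point after that has a 6.2 kcal/mol reaction energy in electronic energy between the reactant and the product, each at its lowest located minimum at ωB97M-V/def2-TZVP//B3LYP-D3(BJ)/def2-SVP in the gas phase. Then comes a 7.3 kcal/mol reaction energy in electronic energy between the reactant and the product, each at its lowest located minimum at ωB97X-D/def2-SVP//B3LYP-D3(BJ)/def2-SVP in the gas phase. The final entry is a 7.6 kcal/mol reaction energy in electronic energy between the reactant and the product, each at its lowest located minimum at ωB97X-D/6-311+G(d,p)//B3LYP-D3(BJ)/def2-SVP in the gas phase.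

What remains is the distance of each single-point barrier from the barrier at the geometry's own level, one level at a time and in the same order. To open, set against B3LYP-D3(BJ)/def2-SVP, M06-2X/6-31G(d)//B3LYP-D3(BJ)/def2-SVP lowers the barrier, counted from the reactant at its lowest located minimum, by 2.8 kcal/mol; both barriers are in electronic energy in the gas phase. With the change of basis set, set against B3LYP-D3(BJ)/def2-SVP, M06-2X/def2-TZVP//B3LYP-D3(BJ)/def2-SVP lowers the barrier, counted from the reactant at its lowest located minimum, by 3.2 kcal/mol; both barriers are in electronic energy in the gas phase. For the next single point, set against B3LYP-D3(BJ)/def2-SVP, ωB97M-V/def2-TZVP//B3LYP-D3(BJ)/def2-SVP lowers the barrier, counted from the reactant at its lowest located minimum, by 2.5 kcal/mol; both barriers are in electronic energy in the gas phase. Turning to the remaining two, set against B3LYP-D3(BJ)/def2-SVP, ωB97X-D/def2-SVP//B3LYP-D3(BJ)/def2-SVP moves the barrier, counted from the reactant at its lowest located minimum, by 0.6 kcal/mol: the two values count as about the same; both barriers are in electronic energy in the gas phase. And to finish, set against B3LYP-D3(BJ)/def2-SVP, ωB97X-D/6-311+G(d,p)//B3LYP-D3(BJ)/def2-SVP moves the barrier, counted from the reactant at its lowest located minimum, by 0.1 kcal/mol: the two values count as about the same; both barriers are in electronic energy in the gas phase.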